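`O([C:7]([CH:6]1[CH2:8][CH2:3][N:2]([CH2:1][CH2:9]1)[C:4](OC(C)(C)C)=[O:5])=O)CC[C@]12[C@@H]3C[C@@](C=O)([C@]2(C(C(C)C)=C3)C(=O)O)[C@H]2[C@H]([C@@H](CC2)C)C1`

The part that moves is the ring C8-C3-N2-C1-C9-C6, whose nitrogen N2 carries the carbamate carbon C4 and whose carbon C6, across the ring, carries the ester carbon C7. Here it sits in the whole molecule: `O([C:7]([CH:6]1[CH2:8][CH2:3][N:2]([CH2:1][CH2:9]1)[C:4](OC(C)(C)C)=[O:5])=O)CC[C@]12[C@@H]3C[C@@](C=O)([C@]2(C(C(C)C)=C3)C(=O)O)[C@H]2[C@H]([C@@H](CC2)C)C1`. The step is a piperidine ring passing out of its chair. The chair is the one in which C7 on C6 is equatorial. The two minima are a chair and a boat-like form. A tert-butoxy group completes the carbamate on C4, and a chain of methylenes joins the ester oxygen to the fused carbocyclic core, which bears an aldehyde and a carboxylic acid. Energies and structures rest on a neural network potential named OrbMol v2.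

The forecaster began from the familiar cost of forcing a cyclohexane chair through a half-chair-like region, with a twist-boat lying partway up that climb. It then reasoned that the carbamate already held N2 almost planar, its lone pair delocalised into C4 and O5, so the ring started with some flattening at that end. Torsions about the bonds to N2 seemed softer than those about carbon-carbon bonds, and eclipsing there seemed cheaper with no axial hydrogen on nitrogen, which should trim both the barrier and the twist-boat energy a little. Strain between the carbamate and the methylenes C1 and C3 was judged to change little along the way. At C6 it saw the ester staying pseudo-equatorial, adding only a little through new gauche contacts with C8 or C9. The long tether kept the terpenoid core far off as a spectator, perhaps with a faint dispersion contact in the folded form. It settled on a barrier a little under that of cyclohexane and an endpoint some way above the start.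

Barriers count from the starting minimum, as gas-phase electronic energy, unless noted. The calculation yields a saddle point 10.6 kcal/mol above the start in electronic energy and a barrier of 9.3 kcal/mol in free energy at 298 K, Grimme's treatment of low modes. The barrier rests on one starting conformer. The forecast of 9.8 kcal/mol for the barrier in electronic energy proved 0.8 kcal/mol too low. Counted from the start, the final form is 7.0 kcal/mol higher in electronic energy. On end minus start in electronic energy the forecaster offered 4.6 kcal/mol, which is 2.4 kcal/mol too low. In free energy at 298 K the end lies at 6.0 kcal/mol against the start. The potential was trained to match ωB97M-V in def2-TZVPD. The boat-like form sits behind a return barrier of 3.6 kcal/mol in electronic energy. What does N2 do along the path? The total of the bond angles around N2 reads 360° at the top of the barrier, against about 355° in the chair and about 360° in the boat-like form. How far does the ring pucker? The ring's puckering amplitude reads 0.60 Å at the top of the barrier, against 0.56 Å in the chair and 0.74 Å in the boat-like form. And what of the carbamate itself? The twist about N2-C4 (zero when flat) measures about 0° at the top of the barrier. The other chair lies beyond this step and was left out.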